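Picture the forecaster at the board with nothing but this in view: `CC[C@H:3]1[C:8](=O)[CH:1]=[C:6]1Cl>>CC/[CH:3]=[C:6](/Cl)[CH:1]=[C:8]=O`. The forecaster thought of the product end at once: the ketene should be a stable cumulene, one that would begin to be felt as the ring bond stretches.

The step drawn here, read from left to right, is an electrocyclic ring opening of a cyclobutenone to a vinylketene.

You have no computer in this room, so stay with the drawing for a moment. The reactant is a four-membered ring. C3 carries the ethyl group, C6 carries the chlorine and C8 carries the carbonyl oxygen. What has to change? C8-C3 breaks, C8-C1 rises to a double bond, C6-C3 rises to a double bond, and C1-C6 drops to a single bond. Each substituent stays on its own carbon, and no atom leaves the molecule. In the product the chain runs open from C3 through C6 and C1 to C8. C8 is now the central carbon of the ketene, bonded to C1 and to the oxygen.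

How high should the climb to open this ring be? The forecaster reasoned that cyclobutenones would open more easily than plain cyclobutenes. It expected the ethyl group on C3 to lend some extra stabilisation to the partial radical or cationic character developing there. It thought the chlorine would add a little conjugative help. The forecaster concluded that the barrier should lie somewhat below that of the parent ring.

And the breaking bond? The forecaster pictured C8-C3 at the transition state as stretched beyond a normal single bond and still short of severed. Where on the path should that point lie? The forecaster reasoned that a bond partway to broken and double bonds only partly shifted would place the transition state midway between reactant and product.

Now turn to the calculation. The level is ωB97M-V/def2-TZVP//B3LYP-D3(BJ)/def2-SVP in the gas phase and the energies are given in electronic energy, unless something else is named; a barrier is counted from the minimum at the reactant end of the path. The saddle point on this path has a single imaginary frequency of 520i cm-1. Along the path the bonds change in one stage.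

So how high is the climb? Ask the calculation and you meet a barrier in electronic energy above the minimum at the reactant end of the path at ωB97M-V/def2-TZVP//B3LYP-D3(BJ)/def2-SVP in the gas phase that comes to 29.4 kcal/mol. The blind forecast of 27.0 kcal/mol for the barrier in electronic energy above the minimum at the reactant end of the path at ωB97M-V/def2-TZVP//B3LYP-D3(BJ)/def2-SVP in the gas phase came out 2.4 kcal/mol too low. Go on over the top to the ketene and you arrive at a reaction energy of 0.1 kcal/mol in electronic energy between the minima at the two ends of the path at ωB97M-V/def2-TZVP//B3LYP-D3(BJ)/def2-SVP in the gas phase.

What about the breaking bond itself? The optimised structures have C8-C3 measuring 1.57 Å at the reactant end of the path, then C8-C3 measuring 2.12 Å at the transition state. The forecast of 2.12 Å for C8-C3 came out exactly right, which counts as a hit.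

Lengths give you one bond; for all four you need another measure. By bond order is meant the Wiberg bond order in the IAO basis, by charge the IAO charge, at B3LYP-D3(BJ)/def2-SVP. Now look at the whole set: the saddle point has C8-C3 with a bond order of 0.40 at the transition state and C8-C1 with a bond order of 1.33. Beside those stand C6-C3 with a bond order of 1.32 and C1-C6 with a bond order of 1.38. C8-C3 stands at 59% of its change in bond order.

Where does that leave the saddle point on the way from ring to ketene? The blind forecast that the transition state would be central holds: the transition state is central.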